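The question is which bonds change, and between which labelled atoms, in `C[N-:4][N+:1]#[C:7]c1ccc(F)cc1.Br[C:5]#[CH:3]>>C[n:4]1[n:1][c:7](-c2ccc(F)cc2)[c:5](Br)[cH:3]1`.

In the nitrile imine a methyl group sits on N4, which carries the formal negative charge, and N4 is joined to N1, which carries the formal positive charge. N1 is triple-bonded to C7, and C7 bears a phenyl ring with fluorine at the ring position opposite that link. In the alkyne, C5 bears bromine, C3 bears hydrogen, and a triple bond joins these two carbons.

As drawn, from left to right, this step is a 1,3-dipolar cycloaddition of a nitrile imine to an alkyne.

The chain C7, N1, N4 has C7 and N4 as its ends, and the alkyne brings its two carbons, C5 and C3. Two bonds form: C7-C5 is a new carbon-carbon bond and N4-C3 is a new carbon-nitrogen bond. The labels fix the pairing: C7, with its fluorophenyl group, is bonded to C5, with its bromine, and N4, with its methyl group, is bonded to C3, with its hydrogen. C7-N1 is a triple bond in the nitrile imine and a ring bond in the product. C5-C3 is a triple bond in the alkyne and a ring bond in the product. Nothing leaves: every atom of both molecules stands in the one product. The product is a five-membered ring of N4, N1, C7, C5 and C3, drawn without formal charges, in which bromine and the fluorophenyl group sit on neighbouring ring carbons and N1 bears no substituent.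

In this class two molecules meet at the saddle point; level, geometries and harmonic frequencies: B3LYP-D3(BJ)/def2-SVP, gas phase; both barriers count from the separated molecules. Vibrations keep half a quantum each even at absolute zero: the zero-point energy; its change on the way to the saddle point goes into the barrier. A correction of +0.6 kcal/mol leads from 4.3 kcal/mol in electronic energy to 4.9 kcal/mol with zero-point energy. 108 reactions of the class are counted: their median correction is +0.8 kcal/mol, and four of five run from +0.5 kcal/mol to +1.1 kcal/mol. What to try on a further reaction of the class: add 0.8 kcal/mol, allow a margin of 0.3 kcal/mol; at least four cases in five stayed inside that. This reaction's own sum, 5.1 kcal/mol, misses the computed 4.9 kcal/mol by 0.2 kcal/mol: inside the margin.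

How often such an estimate holds was counted on some computed cases of the class; for further cases it may hold less often.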